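`Cl[C:1]#[N+:3][O-:2].O=C/[CH:9]=[CH:5]/c1ccco1`

Before trusting any picture of this reaction, it is worth asking what has to be known, one thing at a time.

The ring in which the bonds change has five atoms: C1, N3 and O2 from `Cl[C:1]#[N+:3][O-:2]`, and C9 and C5 from `O=C/[CH:9]=[CH:5]/c1ccco1`. In the reactant with chlorine, C1 carries the chlorine and is drawn with a triple bond to N3, which has a formal positive charge; O2 sits on N3 with a formal negative charge. In the other reactant, C9 and C5 are the two carbons of the drawn double bond; C9 is attached to the aldehyde group and C5 to the furan ring. The product is `O=C[C@@H:9]1[C:1](Cl)=[N:3][O:2][C@H:5]1c1ccco1`. Two bonds form: C1-C9 is a new bond between carbons, and O2-C5 is a new bond between oxygen and carbon. Within the ring, C1-N3 drops to a double bond, and C9-C5 drops to a single bond. The aldehyde group, the furan ring and the chlorine keep their places on C9, C5 and C1.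

The drawn structures say what changes. They are silent on several things. Where on the path does the energy reach its top, and how high is that top? How long are the two new bonds there? Do the two new bonds close one after the other, and if so, in which order? And where do the atoms stand once the changes are almost done?

None of these can be answered until the terms are fixed. On the energies: barriers are counted from the complex of the two partners; unless something else is named they are given in electronic energy, in the gas phase, at B3LYP-D3(BJ)/def2-SVP. On the bonds: by bond order is meant the Wiberg bond order in the IAO basis, by charge the IAO charge.

Now the top of the path, where the things to look at are the two gaps that must close, the one from C1 to C9 and the one from O2 to C5. In the calculation, 27% into the stretch of the path in which the bonds change, the electronic energy at B3LYP-D3(BJ)/def2-SVP in the gas phase stands at 10.2 kcal/mol above the complex of the two partners; C1-C9 is 2.21 Å long (bond order 0.26), O2-C5 is 2.46 Å long (0.16). A sceptic asks at once what this point is, and the answer is that the transition state comes at 27% of the stretch of the path in which the bonds change.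

How high is the climb, then? The optimised saddle point corresponds to a barrier of 10.2 kcal/mol in electronic energy above the complex of the two partners at B3LYP-D3(BJ)/def2-SVP in the gas phase. Does a second treatment of the same geometries give the same height? It yields a barrier of 13.0 kcal/mol in electronic energy above the complex of the two partners at ωB97M-V/def2-TZVP//B3LYP-D3(BJ)/def2-SVP in the gas phase.

Two lengths at a single point do not tell a sequence; that needs the whole course of each bond. For the carbon-carbon bond, C1-C9 reaches half of its change at 41% of the stretch of the path in which the bonds change. For the bond to oxygen, O2-C5 reaches half of its change at 61% of that stretch. As for the sequence itself, along the path C1-C9 changes before O2-C5.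

Is there a resting place between the two closures? On this the finding is that the path runs in one stage.

What remains is the product end. The things to look at there are again the two new bonds of the five-membered ring, now beside the energy of a nearly finished product. Close to the end, 98% into the stretch of the path in which the bonds change, the electronic energy at B3LYP-D3(BJ)/def2-SVP in the gas phase stands at 27.1 kcal/mol below the complex of the two partners; C1-C9 is 1.53 Å long (bond order 0.94), O2-C5 is 1.61 Å long (0.80).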